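Start with what sits at the reacting atoms in `C/[CH:8]=[CH:1]\C.N#[C:6][O:5]O>>C[CH:8]([O:5]O)[CH:1](C)[C:6]#N`: C8 and C1 each carry one methyl group and one hydrogen, C6 carries its nitrogen by a triple bond, and O5 is bonded to C6 on one side and to a second oxygen on the other. In this step, as in every member of its class, a carbon-carbon bond forms, a carbon-oxygen bond forms, a carbon-oxygen bond breaks and a carbon-carbon double bond becomes a single bond; the members are steps that start from two molecules, all from a public data set and recomputed here. Of a structure only the changing bonds, and which of them have an atom in common, decide on membership; 10 non-hydrogen atoms is the largest member's size.

What are the two molecules? The one on the left is a butene, drawn cis: a chain of four carbons with the double bond between the two inner carbons, C8 and C1. Its partner is a hydroperoxide: a chain of two oxygens with a hydrogen at one end and a cyano group at the other, and you reach that group through O5, which is bonded to its carbon, C6. Which bonds change? Take the cyano carbon: O5-C6 breaks and C1-C6 forms. Now take the oxygen: C8-O5 forms. In the alkene, C1-C8 drops to a single bond. What joins the reacting atoms at the saddle point? There C1, C8, O5 and C6 form a ring of four atoms. And what do you find in the product? It is an open chain: C8 now bears a methyl group, a hydrogen and the two-oxygen chain through O5, with its hydrogen at the far end, while C1 bears a methyl group, a hydrogen and the cyano group through C6.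

Both barriers count from the separated molecules, at B3LYP-D3(BJ)/def2-SVP, with geometries and harmonic frequencies of that level, as ideal gases at 298.15 K and 1 atm each; in this class two molecules meet at the saddle point. Three terms lead from the electronic barrier to the free energy of activation: zero-point energy, thermal enthalpy, and minus the temperature times the entropy, each as a change. A correction of +13.5 kcal/mol leads from this step's barrier of 30.1 kcal/mol in electronic energy to 43.6 kcal/mol in free energy. The entropy term alone comes to +13.3 kcal/mol: at the saddle point two molecules move as one unit, and free motion has turned into vibration. Among 170 steps of this class the correction runs from +9.8 kcal/mol to +14.2 kcal/mol in four cases of five, with +12.6 kcal/mol as its median; the step told here lies inside that range. For a further step of the class: its electronic barrier plus 12.6 kcal/mol, margin 2.8 kcal/mol: enough in at least four of five counted steps. Tried on this step: 30.1 kcal/mol and 12.6 kcal/mol add up to 42.7 kcal/mol; the calculation gives 43.6 kcal/mol: 0.9 kcal/mol off, inside the margin.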